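In the reactant `C[C:5](=[O:6])[C@@:8](C)(O)[O:4]N` the carbonyl carbon C5 carries a methyl group and the double-bonded oxygen O6. Its neighbour C8 carries four different substituents: a methyl group, a hydroxyl group, the acyl carbon C5 and the oxygen O4, which in turn bears an amino group. In the product `C[C@@:5]1([O:4]N)[O:6][C@@:8]1(C)O` the atoms C5, O6 and C8 make up a three-membered ring, and the aminooxy group sits on C5. Three bonds as drawn must therefore change. C8-O4 breaks. C5-O4 forms. C8-O6 forms and closes the small ring. The carbonyl bond C5-O6 drops to a single bond. The reacting atoms C5, O6, C8 and O4 make up a ring of four atoms at the transition state.

What would one expect from these structures alone? The forecaster reasoned that the nitrogen lone pair helps the departing oxygen, so that the bond from C8 to the aminooxy oxygen could lengthen at the outset. It reasoned that the hydroxyl group on C8 should support the positive character growing there, which should loosen that bond further. Ring closure by the carbonyl oxygen was expected to come only once C8 had become electrophilic. The forecaster argued that a bridging oxygen, a closing three-membered ring and a sacrificed carbonyl pi bond should make the climb costly, and it expected that the product ring would offer no great pull. The forecaster thought that the forming bonds would be partly developed at the saddle point, so the transition state should lie near the middle. It expected one continuous passage with no second stage.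

The path can now be followed from the reactant end. For the conventions, the level is B3LYP-D3(BJ)/def2-SVP in the gas phase and the energies are given in electronic energy, unless something else is named; a barrier is counted from the minimum at the reactant end of the path. For the bonds, by bond order is meant the Wiberg bond order in the IAO basis. The place to look is C8 and its link to the aminooxy oxygen: the calculation gives that at 25% of the stretch of the path in which the bonds change the electronic energy at B3LYP-D3(BJ)/def2-SVP in the gas phase is 32.3 kcal/mol above the minimum at the reactant end of the path, with C5-O4 at 1.99 Å (bond order 0.21), C8-O6 at 2.36 Å (0.07), C8-O4 at 1.96 Å (0.50). On the sequence of cleavage and ring closure: the blind forecast that C8-O4 would change before C8-O6 along the path holds: along the path C8-O4 changes before C8-O6. The migrating oxygen stands between two carbons, and along the path C8-O4 changes before C5-O4. The remaining question of sequence concerns the two new bonds, and here along the path C5-O4 changes before C8-O6.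

Where does the top of the path lie? According to the calculation, the transition state lies at 60% of the stretch of the path in which the bonds change. On its position: the blind forecast that the transition state would be central holds: judged by how far the bond changes have come, the transition state is central. The climb comes out as a barrier of 47.1 kcal/mol in electronic energy above the minimum at the reactant end of the path at B3LYP-D3(BJ)/def2-SVP in the gas phase. On the same geometries the calculation gives a barrier of 50.1 kcal/mol in electronic energy above the minimum at the reactant end of the path at ωB97M-V/def2-TZVP//B3LYP-D3(BJ)/def2-SVP in the gas phase. On the height: the blind forecast of 40.0 kcal/mol for the barrier in electronic energy above the minimum at the reactant end of the path at B3LYP-D3(BJ)/def2-SVP in the gas phase came out 7.1 kcal/mol too low. On the shape of the path: the blind forecast that the path would run in one stage holds: the path runs in one stage.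

What is left to look at beyond the top is the three-membered ring, whose closing bond runs from the former carbonyl oxygen to C8. Near the product end of the stretch, the calculation gives that at 99% of the stretch of the path in which the bonds change the electronic energy at B3LYP-D3(BJ)/def2-SVP in the gas phase is 27.7 kcal/mol above the minimum at the reactant end of the path, with C5-O4 at 1.39 Å (bond order 0.96), C8-O6 at 1.62 Å (0.74), C8-O4 at 2.51 Å (0.04).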